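In the step `C=[CH:4][CH:1](N)[C:7](N)=[O:5]>>C=[CH:4][O:5]/[C:7](N)=[CH:1]/N`, which bonds change between which atoms, and how high is the barrier? The ring of atoms in which the bonds change at the saddle point has four members, C1, C4, O5 and C7. Sorted by what happens to the bonds, this step stands with steps that start from one molecule, from two public data sets, recomputed at one level, in which likewise a carbon-oxygen bond forms, a carbon-carbon bond breaks, a carbon-carbon single bond becomes a double bond and a carbon-oxygen double bond becomes a single bond. Of a structure only the changing bonds, and which of them have an atom in common, decide on membership; 10 non-hydrogen atoms is the largest member's size. The reactant is an open-chain primary amide: its carbonyl carbon C7 bears O5 through a double bond, an amino group and C1. C1 bears a second amino group, one hydrogen and C4, and C4 bears one hydrogen and a double bond to a terminal methylene group. C4 and O5 stand unbonded at the ends of the chain that runs through C1 and C7. C4-O5 forms and C1-C4 breaks. C1-C7 rises to a double bond, and C7-O5 drops to a single bond. The product is an open-chain isomer of the reactant, an ether in which O5 links two alkene units. C4 now bears O5, one hydrogen and its double bond to the methylene group; C7 bears O5, an amino group and the new double bond to C1; C1 bears that double bond, an amino group and one hydrogen. The two barriers are taken from the minimum at the reactant end of the path; one level serves throughout, B3LYP-D3(BJ)/def2-SVP in the gas phase, for geometries and harmonic frequencies too; in this class one molecule passes through the saddle point. The energy that vibrations keep at absolute zero, the zero-point energy, differs between starting point and saddle point: that difference is added to the electronic barrier. This step's barrier: 85.4 kcal/mol in electronic energy, 82.2 kcal/mol with zero-point energy; the correction is -3.2 kcal/mol. The class is counted over 244 steps: their median correction is -2.4 kcal/mol, and four in five of them fall between -3.3 kcal/mol and -1.3 kcal/mol; the step told here lies inside that range. To estimate a further step of this class, take 2.4 kcal/mol off its electronic barrier and expect to be within 1.1 kcal/mol, as for at least four in five counted steps. Applied here the rule yields 83.0 kcal/mol, the calculation 82.2 kcal/mol; that leaves 0.8 kcal/mol, which is inside the margin.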